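Put yourself where the forecaster stood. It could see the structures, the bonds that change, the level, the medium and what was being asked; it could see no number of the calculation. You get the same view now. Read the step as drawn: `COC(=O)[CH:7]=[N+:3]=[N-:9].c1coc([C:1]#[CH:2])n1>>COC(=O)[C@H:7]1[N:3]=[N:9][CH:2]=[C:1]1c1ncco1`.

As drawn, from left to right, this step is a 1,3-dipolar cycloaddition of a diazo compound to an alkyne. Partner A is `COC(=O)[CH:7]=[N+:3]=[N-:9]`, which bears N3, C7 and N9, and partner B is `[CH:2]#[C:1]c1ncco1`, which bears C1 and C2.

What can you read off the drawing? Two bonds form, C7-C1 and N9-C2. In the drawing, C7-N3 drops to a single bond and C1-C2 drops to a double bond. The product has a new five-membered ring with two nitrogens in it. The ester group stands on C7 and the oxazole ring stands on C1.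

Now follow the reasoning from those structures. The forecaster reasoned that the ester group drew electron density from C7. It thought the oxazole ring on C1 would polarise the triple bond and leave C2 as the electron-poor site for the nitrogen. The forecaster judged both partners somewhat deactivated at the carbon end, and it expected a middling frontier-orbital pairing. From there it reasoned toward a figure for the barrier in free energy above the complex of the two partners. How long should the new bonds be at the saddle point? The forecaster argued that the highest occupied orbital of partner A would drive the carbon-carbon bond. It expected C7-C1 to be the more advanced bond and N9-C2 to trail it. The forecaster thought the barrier it had in mind should make the transition state central.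

Now you open the calculation. What kind of path does it find? The path runs in one stage, and the saddle point on it has a single imaginary frequency of 475i cm-1. The ring of reacting atoms there has five atoms, and the shape is s-trans at the carbonyl group on C7. That motion involves both new bonds: C7-C1 makes up 57% of the stretching of the two forming bonds in the imaginary mode, and N9-C2 makes up 43% of the stretching of the two forming bonds in the imaginary mode.

Take the carbon-carbon contact next. The optimised structure has a C7-C1 distance of 2.26 Å at the transition state. The forecast of 2.27 Å for C7-C1 was 0.01 Å too long, which counts as a hit. What about the nitrogen-carbon contact? The saddle point shows an N9-C2 distance of 2.19 Å. The forecast of 2.42 Å for N9-C2 was 0.23 Å too long. For a sense of scale, go to the other end of the path, where you find a C7-C1 distance of 1.50 Å at the product end of the path and an N9-C2 distance of 1.42 Å.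

How high is the climb? You need the setting first. The setting, unless another is named: free energy (harmonic, 1 M), ωB97M-V/def2-TZVP//B3LYP-D3(BJ)/def2-SVP, the gas phase, with a barrier measured from the complex of the two partners. With the saddle point and the minima on both sides kept as optimised at B3LYP-D3(BJ)/def2-SVP, the barrier in free energy (harmonic, 1 M) above the complex of the two partners in the gas phase comes to 23.3 kcal/mol at B3LYP-D3(BJ)/def2-SVP, 21.6 kcal/mol at B3LYP-D3(BJ)/6-31G(d), 24.3 kcal/mol at M06-2X/6-31G(d), 25.7 kcal/mol at ωB97X-D/6-311+G(d,p) and 24.5 kcal/mol at ωB97M-V/def2-TZVP. The blind forecast of 24.0 kcal/mol for the barrier in free energy (harmonic, 1 M) above the complex of the two partners at ωB97M-V/def2-TZVP//B3LYP-D3(BJ)/def2-SVP in the gas phase was 0.5 kcal/mol too low, which counts as a hit. Over the whole step, the calculation arrives at a -40.3 kcal/mol reaction energy at ωB97M-V/def2-TZVP//B3LYP-D3(BJ)/def2-SVP in the gas phase, in free energy (harmonic, 1 M), between the minima at the two ends of the path.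

Now turn to the electrons. By bond order is meant the Wiberg bond order in the IAO basis, by charge the IAO charge, at B3LYP-D3(BJ)/def2-SVP. Where do the frontier levels lie? Partner A has the HOMO of partner A at -6.8 eV at B3LYP-D3(BJ)/def2-SVP and the LUMO of partner A at -2.0 eV at B3LYP-D3(BJ)/def2-SVP. Partner B has the HOMO of partner B at -6.8 eV at B3LYP-D3(BJ)/def2-SVP and the LUMO of partner B at -1.3 eV at B3LYP-D3(BJ)/def2-SVP. Set those levels side by side. The gap from the HOMO of partner A to the LUMO of partner B at B3LYP-D3(BJ)/def2-SVP, 5.5 eV, is larger than the gap from the HOMO of partner B to the LUMO of partner A at B3LYP-D3(BJ)/def2-SVP, 4.8 eV. Which way has charge gone by the saddle point? Partner A has given up 0.09 e of charge at the transition state, and partner B has taken up 0.09 e of charge at the transition state.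

How far have the bonds come? Look at the two new bonds. The bond order of C7-C1 at the transition state, 0.29, and that of N9-C2, 0.32, are about the same. Among the bonds of the starting partners you read a bond order of 1.27 for C7-N3 at the transition state, a bond order of 2.45 for C1-C2 and a bond order of 2.29 for N3-N9. The two forming bonds have made 28% of their change in bond order on average. So where on the path does the saddle point lie? The blind forecast that the transition state would be central does not hold: this is an early transition state.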